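Two structures, one arrow: `C[S:6]CCC1CC1.FC(F)(F)[C:7](=[O:8])[O:1][OH:9]>>C[S@:6](CCC1CC1)=[O:9].FC(F)(F)[C:7]([OH:8])=[O:1]`. The forecaster thought first that the sulfur lone pair should attack O9. I set that aside for a moment and read the drawing. The step drawn here, read from left to right, is an oxidation of a sulfide or thiophene at sulfur by a peracid. The barrier is computed for the neutral sulfide and the neutral peracid in the gas phase, so it gives no rate, and this step alone does not show how a sulfide compares with its sulfoxide. Partner A is `C[S:6]CCC1CC1`, which bears S6, and partner B is `[O:8]=[C:7]([O:1][OH:9])C(F)(F)F`, which bears O1, H9, C7, O8 and O9.

What do I see? S6 carries a methyl group and a chain of two methylene units. That chain ends on a three-membered ring. O9 bears H9 and is joined to O1. C7 carries O1, O8 and the trifluoromethyl group. On the right of the arrow, S6-O9 forms and H9-O8 forms. O9-O1 breaks and O9-H9 breaks. So two bonds form and two break. O1-C7 rises to a double bond, and C7-O8 drops to a single bond.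

Back to the forecast. The forecaster reasoned that S6 would be a good nucleophile, since a methyl group and an alkyl chain should release electrons. The forecaster argued that the trifluoromethyl group should polarize the oxygen-oxygen bond and make O9 electrophilic. The forecaster expected a very good leaving group on the peracid side. The forecaster expected a strongly exothermic step, since a weak oxygen-oxygen bond would be traded for strong bonds. That should mean an early transition state. The forecaster pictured S6 still separated from O9. The forecaster pictured H9 still on its way to O8. The forecaster concluded that both partners would keep the barrier down.

Now the calculation, one item at a time. I start at sulfur. The optimised structure has an S6-O9 distance of 2.33 Å at the transition state. The forecast of 2.05 Å for S6-O9 is 0.28 Å shorter than the calculated value.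

I move to the proton. The computed saddle point has an H9-O8 distance of 1.91 Å. The forecast of 1.48 Å for H9-O8 is 0.43 Å shorter than the calculated value.

What of the bonds that break? The peroxide link opens with an O9-O1 distance of 1.43 Å at the reactant end of the path and arrives at an O9-O1 distance of 1.70 Å at the transition state. Its neighbour goes from an O9-H9 distance of 1.00 Å at the reactant end of the path to an O9-H9 distance of 0.99 Å at the transition state.

How high is the climb? The level is ωB97M-V/def2-TZVP//B3LYP-D3(BJ)/def2-SVP in the gas phase, the energies are given in electronic energy and a barrier is counted from the complex of the two partners, unless something else is named. The step has a 12.9 kcal/mol barrier above the complex of the two partners, in electronic energy at ωB97M-V/def2-TZVP//B3LYP-D3(BJ)/def2-SVP in the gas phase. The blind forecast of 9.0 kcal/mol for the barrier in electronic energy above the complex of the two partners at ωB97M-V/def2-TZVP//B3LYP-D3(BJ)/def2-SVP in the gas phase lies 3.9 kcal/mol under the calculated value.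

Who pays for the climb? The electronic distortion energy of partner A at B3LYP-D3(BJ)/def2-SVP in the gas phase, 0.9 kcal/mol, is smaller than that of partner B, 13.9 kcal/mol. Opposite these costs stands an electronic interaction energy of -21.0 kcal/mol between the two distorted partners at the transition state at B3LYP-D3(BJ)/def2-SVP in the gas phase.

Which way can charge run? The gap from the HOMO of partner B to the LUMO of partner A at B3LYP-D3(BJ)/def2-SVP, 9.8 eV, is larger than the gap from the HOMO of partner A to the LUMO of partner B at B3LYP-D3(BJ)/def2-SVP, 4.1 eV. I need definitions before I go on. Bond orders are Wiberg bond orders in the IAO basis and charges are IAO charges, at B3LYP-D3(BJ)/def2-SVP. Partner A has given up 0.32 e of charge at the transition state. I check the attacking atom and compare S6 with a charge of 0.12 e at the reactant end of the path with S6 with a charge of 0.30 e at the transition state.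

How far have the bonds come? The two forming bonds show S6-O9 with a bond order of 0.32 and H9-O8 with a bond order of 0.06. The two breaking bonds show O9-O1 with a bond order of 0.63 and O9-H9 with a bond order of 0.78. I take the progress bond by bond. S6-O9 has covered 25% of the way to its product bond order. For the peroxide link, O9-O1 has covered 35% of the way to its product bond order. Along the path the bonds change in one stage. I commit to one overall figure: the four forming and breaking bonds have made 15% of their change in bond order on average at the transition state.

One question remains, the position of the saddle point: the blind forecast that the transition state would be early holds: this is an early transition state.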